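`C/[N:6]=[C:9](\c1ccc(-c2ccc(Cl)cc2)cc1)[N:4]=[N+:8]=[N-:7]`

C9 is the carbon at the centre of the drawn reactant. It is double-bonded to N6, which bears a methyl group, and it holds the azide group through N4. Its third neighbour is a biphenyl group, attached through one ring, with the other ring bearing chlorine. The azide chain runs from N4 through N8, which carries the formal positive charge, to N7, which carries the formal negative one. N6 and N7 have no bond between them on the left.

The reaction joins these two atoms: `C/[N:6]=[C:9](\c1ccc(-c2ccc(Cl)cc2)cc1)[N:4]=[N+:8]=[N-:7]>>C[n:6]1[c:9](-c2ccc(-c3ccc(Cl)cc3)cc2)[n:4][n:8][n:7]1`

As drawn, from left to right, this step is an azide-tetrazole ring closure.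

The product holds a five-membered ring of four nitrogens and one carbon. N6-N7 is the new bond, and it closes that ring. The methyl group and the biphenyl group stay on their atoms.

How high is the saddle point on the way there, and what does that height refer to? The level is ωB97M-V/def2-TZVP//B3LYP-D3(BJ)/def2-SVP in the gas phase and the energies are given in electronic energy, unless something else is named; a barrier is counted from the reactant at its lowest located minimum. The calculation finds a barrier in electronic energy above the reactant at its lowest located minimum at ωB97M-V/def2-TZVP//B3LYP-D3(BJ)/def2-SVP in the gas phase that comes to 13.8 kcal/mol.

What happens once the vibrations enter? With their zero-point energy included, the step has a barrier in electronic energy with zero-point energy above the reactant at its lowest located minimum at ωB97M-V/def2-TZVP//B3LYP-D3(BJ)/def2-SVP in the gas phase that comes to 13.4 kcal/mol.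

What of enthalpy? Here the computed step shows a barrier in enthalpy above the reactant at its lowest located minimum at ωB97M-V/def2-TZVP//B3LYP-D3(BJ)/def2-SVP in the gas phase that comes to 12.9 kcal/mol.

And free energy? The step then carries a barrier in free energy (harmonic, 1 atm) above the reactant at its lowest located minimum at ωB97M-V/def2-TZVP//B3LYP-D3(BJ)/def2-SVP in the gas phase that comes to 14.1 kcal/mol.

The soft vibrations can be handled in another way. The treatment of low modes after Grimme gives each vibration an entropy between that of a harmonic oscillator and that of a free rotor, closer to the rotor the softer the vibration, while zero-point energy and enthalpy stay harmonic. With this treatment the step has a barrier in free energy (low modes after Grimme, 1 atm) above the reactant at its lowest located minimum at ωB97M-V/def2-TZVP//B3LYP-D3(BJ)/def2-SVP in the gas phase that comes to 13.9 kcal/mol.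

What does the standard state do? In the harmonic treatment, the other standard state gives a barrier in free energy (harmonic, 1 M) above the reactant at its lowest located minimum at ωB97M-V/def2-TZVP//B3LYP-D3(BJ)/def2-SVP in the gas phase that comes to 14.1 kcal/mol. With the low modes after Grimme, it gives a barrier in free energy (low modes after Grimme, 1 M) above the reactant at its lowest located minimum at ωB97M-V/def2-TZVP//B3LYP-D3(BJ)/def2-SVP in the gas phase that comes to 13.9 kcal/mol.

From where is the count taken? One molecule closes on itself here, so there are no two partners to separate. The minimum at the reactant end of the path is a starting point of its own, and from it the step has a barrier in electronic energy above the minimum at the reactant end of the path at ωB97M-V/def2-TZVP//B3LYP-D3(BJ)/def2-SVP in the gas phase that comes to 13.9 kcal/mol.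

Where does the step lead?

The step has a -23.3 kcal/mol reaction energy in electronic energy between the minima at the two ends of the path at ωB97M-V/def2-TZVP//B3LYP-D3(BJ)/def2-SVP in the gas phase.

The step has a -18.1 kcal/mol reaction energy in electronic energy between the minima at the two ends of the path at B3LYP-D3(BJ)/def2-SVP in the gas phase.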